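Read the two reactants as drawn. In `CC(=O)[CH:9]=[N+:7]=[N-:5]` the carbon C9 bears one hydrogen and an acetyl group, and it is doubly bonded to N7, which is drawn with a positive charge; the terminal N5 is drawn with a negative charge. In `CS/[CH:1]=[CH:4]/C` the double bond C1-C4 has a methylthio group on C1 and a methyl group on C4, on opposite sides.

Which bonds must change to reach `CS[C@@H:1]1[C@H:9](C(C)=O)[N:7]=[N:5][C@H:4]1C`? C9-C1 forms and N5-C4 forms. C1-C4 drops to a single bond, and C9-N7 drops to a single bond as well. The product drawn this way is a ring of five atoms, with the acetyl-bearing carbon next to the sulfur-bearing carbon and the methyl-bearing carbon next to nitrogen.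

What shape does the saddle point take? In the optimised structure the reacting atoms C9, N7, N5, C4 and C1 form a ring of five atoms, and the acetyl carbonyl group is s-cis to the reacting C9-N7 double bond. This geometry, like the minima on either side of it, was optimised at B3LYP-D3(BJ)/def2-SVP in the gas phase; each further level is a single point on these structures.

How high is the barrier, and how does the number differ from one level to another? A convention comes before any energy: what follows is electronic energy at B3LYP-D3(BJ)/def2-SVP in the gas phase wherever nothing else is named, with each barrier counted from the separated molecules.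

For the barriers, with the saddle point and the minima on both sides kept as optimised at B3LYP-D3(BJ)/def2-SVP, the barrier in electronic energy above the separated molecules in the gas phase comes to 17.3 kcal/mol at B3LYP-D3(BJ)/def2-SVP, 21.8 kcal/mol at B3LYP-D3(BJ)/def2-TZVP, 20.2 kcal/mol at M06-2X/6-31G(d), 25.3 kcal/mol at M06-2X/def2-TZVP, 20.8 kcal/mol at PBE0-D3(BJ)/def2-TZVP and 21.9 kcal/mol at ωB97X-D/def2-SVP.

What does ring closure return? At the geometry's own level the calculation finds a -24.1 kcal/mol reaction energy in electronic energy between the separate, relaxed molecules of the two sides at B3LYP-D3(BJ)/def2-SVP in the gas phase. With the triple-zeta basis on the same functional comes a -18.0 kcal/mol reaction energy in electronic energy between the separate, relaxed molecules of the two sides at B3LYP-D3(BJ)/def2-TZVP//B3LYP-D3(BJ)/def2-SVP in the gas phase. The two single points of the next family give a -32.4 kcal/mol reaction energy in electronic energy between the separate, relaxed molecules of the two sides at M06-2X/6-31G(d)//B3LYP-D3(BJ)/def2-SVP in the gas phase and a -24.2 kcal/mol reaction energy in electronic energy between the separate, relaxed molecules of the two sides at M06-2X/def2-TZVP//B3LYP-D3(BJ)/def2-SVP in the gas phase. The remaining two levels yield a -27.0 kcal/mol reaction energy in electronic energy between the separate, relaxed molecules of the two sides at PBE0-D3(BJ)/def2-TZVP//B3LYP-D3(BJ)/def2-SVP in the gas phase and a -30.6 kcal/mol reaction energy in electronic energy between the separate, relaxed molecules of the two sides at ωB97X-D/def2-SVP//B3LYP-D3(BJ)/def2-SVP in the gas phase.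

How large is each shift of the barrier against the geometry's own level? Taking the levels in the same order, set against B3LYP-D3(BJ)/def2-SVP, B3LYP-D3(BJ)/def2-TZVP//B3LYP-D3(BJ)/def2-SVP raises the barrier, counted from the separated molecules, by 4.5 kcal/mol, both in electronic energy in the gas phase. Set against B3LYP-D3(BJ)/def2-SVP, M06-2X/6-31G(d)//B3LYP-D3(BJ)/def2-SVP raises the barrier, counted from the separated molecules, by 2.9 kcal/mol, both in electronic energy in the gas phase. Set against B3LYP-D3(BJ)/def2-SVP, M06-2X/def2-TZVP//B3LYP-D3(BJ)/def2-SVP raises the barrier, counted from the separated molecules, by 8.0 kcal/mol, both in electronic energy in the gas phase. Set against B3LYP-D3(BJ)/def2-SVP, PBE0-D3(BJ)/def2-TZVP//B3LYP-D3(BJ)/def2-SVP raises the barrier, counted from the separated molecules, by 3.5 kcal/mol, both in electronic energy in the gas phase. Set against B3LYP-D3(BJ)/def2-SVP, ωB97X-D/def2-SVP//B3LYP-D3(BJ)/def2-SVP raises the barrier, counted from the separated molecules, by 4.6 kcal/mol, both in electronic energy in the gas phase.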